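The step as drawn is `C=C/[CH:3]=[N+:5](/C)[O-:2].O=C1OC[CH:7]=[CH:6]1>>C=C[C@@H:3]1[N:5](C)[O:2][C@H:6]2C(=O)OC[C@@H:7]12`. In the first partner, C3 carries a vinyl group and is doubly bonded to N5, which bears a methyl group and the formally negative oxygen O2. In the second partner, the five-membered lactone `O=C1[CH:6]=[CH:7]CO1`, C6 is attached to the carbonyl carbon and C7 to the ring methylene group. As drawn, from left to right, this step is a 1,3-dipolar cycloaddition of a nitrone to an alkene. Two bonds form, C3-C7 and O2-C6, and they close a ring of C3, N5, O2, C6 and C7 that is fused to the lactone. C3-N5 drops to a single bond, and C7-C6 drops to a single bond. The transition state is endo: the ring that holds C7 and C6 points to the side of N5, the middle atom of the dipole.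

The forecaster reasoned that the vinyl group would extend the conjugation of the dipole and make it a more reactive partner. It argued that the ester group conjugated with the alkene would make the lactone double bond electron-poor and that donation from the dipole into it would dominate. It expected both features to ease the addition. The forecaster reasoned that two sigma bonds replacing two pi bonds would make the step strongly exothermic. It expected the new bicyclic ring and the lost conjugation of the dipole to temper this somewhat.

The level is ωB97M-V/def2-TZVP//B3LYP-D3(BJ)/def2-SVP in the gas phase, the energies are given in electronic energy and a barrier is counted from the complex of the two partners, unless something else is named. The climb to the saddle point is a barrier that comes to 25.2 kcal/mol above the complex of the two partners, in electronic energy at ωB97M-V/def2-TZVP//B3LYP-D3(BJ)/def2-SVP in the gas phase. The blind forecast of 15.5 kcal/mol for the barrier in electronic energy above the complex of the two partners at ωB97M-V/def2-TZVP//B3LYP-D3(BJ)/def2-SVP in the gas phase was 9.7 kcal/mol too low.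

Other kinds of energy describe the same saddle point. The series continues with a barrier that comes to 25.5 kcal/mol above the complex of the two partners, in electronic energy with zero-point energy at ωB97M-V/def2-TZVP//B3LYP-D3(BJ)/def2-SVP in the gas phase. The enthalpy of activation is the enthalpy of the saddle point minus that of the starting minimum, which counts zero-point and thermal energy on top of the electronic energy. The calculation arrives at a barrier that comes to 24.4 kcal/mol above the complex of the two partners, in enthalpy at ωB97M-V/def2-TZVP//B3LYP-D3(BJ)/def2-SVP in the gas phase. The next entry is a barrier that comes to 28.0 kcal/mol above the complex of the two partners, in free energy (harmonic, 1 atm) at ωB97M-V/def2-TZVP//B3LYP-D3(BJ)/def2-SVP in the gas phase. Going from electronic energy to free energy (harmonic, 1 atm) at B3LYP-D3(BJ)/def2-SVP in the gas phase raises the barrier, counted from the complex of the two partners, by 2.8 kcal/mol. Another handling of the low modes brings a barrier that comes to 26.9 kcal/mol above the complex of the two partners, in free energy (low modes after Grimme, 1 atm) at ωB97M-V/def2-TZVP//B3LYP-D3(BJ)/def2-SVP in the gas phase. The other standard state comes with a barrier that comes to 28.0 kcal/mol above the complex of the two partners, in free energy (harmonic, 1 M) at ωB97M-V/def2-TZVP//B3LYP-D3(BJ)/def2-SVP in the gas phase. Its low-mode counterpart is a barrier that comes to 26.9 kcal/mol above the complex of the two partners, in free energy (low modes after Grimme, 1 M) at ωB97M-V/def2-TZVP//B3LYP-D3(BJ)/def2-SVP in the gas phase.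

The method can be varied on unchanged structures. Keeping the structures of the saddle point and of the minima on both sides as B3LYP-D3(BJ)/def2-SVP gave them, the barrier in electronic energy above the complex of the two partners in the gas phase is 23.0 kcal/mol at B3LYP-D3(BJ)/def2-SVP, 24.3 kcal/mol at B3LYP/6-31G(d), 20.2 kcal/mol at PBE0-D3(BJ)/def2-SVP, 22.8 kcal/mol at ωB97X-D/def2-SVP and 25.2 kcal/mol at ωB97M-V/def2-TZVP. In the first comparison, with B3LYP-D3(BJ)/def2-SVP as the reference, B3LYP/6-31G(d)//B3LYP-D3(BJ)/def2-SVP gives a barrier, counted from the complex of the two partners, that is 1.3 kcal/mol higher, in electronic energy in the gas phase. In the second, with B3LYP-D3(BJ)/def2-SVP as the reference, PBE0-D3(BJ)/def2-SVP//B3LYP-D3(BJ)/def2-SVP gives a barrier, counted from the complex of the two partners, that is 2.8 kcal/mol lower, in electronic energy in the gas phase. In the third, with B3LYP-D3(BJ)/def2-SVP as the reference, ωB97X-D/def2-SVP//B3LYP-D3(BJ)/def2-SVP moves the barrier, counted from the complex of the two partners, by no more than 0.2 kcal/mol, in electronic energy in the gas phase: the two values count as about the same.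

The path then reaches the product. The geometry's own level assigns a reaction energy that comes to -4.1 kcal/mol between the minima at the two ends of the path, in electronic energy at B3LYP-D3(BJ)/def2-SVP in the gas phase. The step has a reaction energy that comes to -12.8 kcal/mol between the minima at the two ends of the path, in electronic energy at ωB97M-V/def2-TZVP//B3LYP-D3(BJ)/def2-SVP in the gas phase. The blind forecast of -28.0 kcal/mol for the reaction energy in electronic energy between the minima at the two ends of the path at ωB97M-V/def2-TZVP//B3LYP-D3(BJ)/def2-SVP in the gas phase was 15.2 kcal/mol too low.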